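`C[c:2]1o[c:4](C)[cH:8][cH:7]1.COC[C:3](C)=[S:9]>>COC[C@:3]1(C)[C@@:2]2(C)O[C@:4](C)([CH:8]=[CH:7]2)[S:9]1`

`C[c:2]1o[c:4](C)[cH:8][cH:7]1.C[C:3](C1CC1)=[S:9]>>C[C@@:2]12O[C@@:4](C)([CH:8]=[CH:7]1)[S:9][C@@:3]2(C)C1CC1`

The two reactions drawn here belong to one class: read from left to right, each is a hetero-Diels-Alder reaction of a diene with a thiocarbonyl compound.

Both reactions start from one diene, a furan with methyl groups on C2 and C4, the two ring carbons bonded to the ring oxygen. C7 and C8 are its two remaining ring carbons, each carrying hydrogen, with C7 bonded to C2 and C8 bonded to C4. Its partner in each reaction is a thioketone, whose carbon C3 is double-bonded to the sulfur S9 and carries a methyl group. Two bonds form in each reaction, C2-C3 and C4-S9. C3-S9 drops to a single bond, C2-C7 drops to a single bond, C8-C4 drops to a single bond, and C7-C8 rises to a double bond. The one group that differs stands on C3, an atom that gains a bond. In the methoxymethyl member it is a methylene carbon bearing a methoxy group; in the cyclopropyl member it is a three-membered carbon ring joined to C3 through one of its carbons. Each product is an oxygen-bridged bicycle: a six-membered ring of C2, C3, S9, C4, C8 and C7, with the former ring oxygen spanning C2 and C4. In it, C3 carries the methyl group and the group that differs.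

No lower barrier is named where the two lie within 1.0 kcal/mol; both levels use one set of geometries, optimised at B3LYP-D3(BJ)/def2-SVP; either member's barrier starts from the separated molecules; the barriers are given in electronic energy, in the gas phase. For the methoxymethyl member the barrier at M06-2X/def2-TZVP is 11.0 kcal/mol, for the cyclopropyl member it is 15.0 kcal/mol; the methoxymethyl member's is the lower by 4.0 kcal/mol. The methoxymethyl member comes to a barrier of 10.8 kcal/mol at ωB97M-V/def2-TZVP, the cyclopropyl member to one of 14.2 kcal/mol: the two lie 3.4 kcal/mol apart, and the methoxymethyl member has the lower barrier. The barriers move by -0.2 kcal/mol for the methoxymethyl member and by -0.8 kcal/mol for the cyclopropyl member between M06-2X/def2-TZVP and ωB97M-V/def2-TZVP: the gap (the cyclopropyl member's barrier less the methoxymethyl member's) goes from +4.0 kcal/mol to +3.4 kcal/mol and so moves by 0.6 kcal/mol. For the 99 pairs counted in this class, which 135 reactions make up, the median size of a barrier's move is 0.7 kcal/mol, that of a gap's move 0.2 kcal/mol; 0.3 kcal/mol or less is the move of eight gaps in ten; taken over the 68 pairs whose gap is called at M06-2X/def2-TZVP: the same order at ωB97M-V/def2-TZVP in 63, the other order in none, too close to call in 5; this pair is among those counted. Where a further pair of the class comes in, carry the gap over from M06-2X/def2-TZVP to ωB97M-V/def2-TZVP unchanged and allow 0.3 kcal/mol, which covers eight cases of ten; a single barrier is another matter: its median move, 0.7 kcal/mol, is at least twice the gap's, 0.2 kcal/mol; none of these numbers says how accurate either level is. This pair's gap moves by 0.6 kcal/mol, beyond the allowance of 0.3 kcal/mol; the order of the two holds, with the methoxymethyl member the lower at M06-2X/def2-TZVP as at ωB97M-V/def2-TZVP.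

How often such an estimate holds was counted on some computed cases of the class; for further cases it may hold less often.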